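Two bonds carry the step in `CC(=O)O/[CH:7]=[CH:2]/[CH2:5][O:3][C:6](N(C)C)=[CH2:9]`. C9-C7 forms, and O3-C5 breaks. C9 is the methylene end of the double bond at C6, the carbon that also bears the dimethylamino group and O3. C7 is the alkene carbon that bears the acetoxy group.

What happens to the four bonds in between? C6-O3 rises to a double bond and C9-C6 drops to a single bond, so C6 ends as the carbonyl carbon of a dimethylamide group. C5-C2 rises to a double bond and C2-C7 drops to a single bond, so C2 and C5 end as a vinyl group on C7. The product is `CC(=O)O[C@H:7]([CH2:9][C:6](N(C)C)=[O:3])[CH:2]=[CH2:5]`.

What shape do the reacting atoms take on the way? At the saddle point C9, C6, O3, C5, C2 and C7 form a ring of six atoms, and the calculation finds it as a chair. That saddle point, like the minima on both sides, was optimised at B3LYP-D3(BJ)/def2-SVP in the gas phase.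

How high is the barrier, and what number does each of the other levels put on it? A convention comes in at this point: unless something else is named, an energy here is an electronic energy at B3LYP-D3(BJ)/def2-SVP in the gas phase, and a barrier is counted from the reactant at its lowest located minimum. For this chair, with the saddle point and the minima on both sides kept as optimised at B3LYP-D3(BJ)/def2-SVP, the barrier in electronic energy above the reactant at its lowest located minimum in the gas phase comes to 16.9 kcal/mol at B3LYP-D3(BJ)/def2-SVP, 18.6 kcal/mol at B3LYP/6-31G(d), 22.2 kcal/mol at M06-2X/6-31G(d) and 22.2 kcal/mol at ωB97M-V/def2-TZVP.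

How much energy does the step set free? The geometry's own level yields a reaction energy in electronic energy between the separate, relaxed molecules of the two sides at B3LYP-D3(BJ)/def2-SVP in the gas phase that comes to -34.6 kcal/mol. With the same functional name and another basis set there is a reaction energy in electronic energy between the separate, relaxed molecules of the two sides at B3LYP/6-31G(d)//B3LYP-D3(BJ)/def2-SVP in the gas phase that comes to -33.4 kcal/mol. The next level in line has a reaction energy in electronic energy between the separate, relaxed molecules of the two sides at M06-2X/6-31G(d)//B3LYP-D3(BJ)/def2-SVP in the gas phase that comes to -33.9 kcal/mol. The remaining level returns a reaction energy in electronic energy between the separate, relaxed molecules of the two sides at ωB97M-V/def2-TZVP//B3LYP-D3(BJ)/def2-SVP in the gas phase that comes to -35.7 kcal/mol.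

How far does each barrier stand from that of the geometry's own level? Taking the levels in the same order, set against B3LYP-D3(BJ)/def2-SVP, B3LYP/6-31G(d)//B3LYP-D3(BJ)/def2-SVP raises the barrier, counted from the reactant at its lowest located minimum, by 1.7 kcal/mol, both in electronic energy in the gas phase. Set against B3LYP-D3(BJ)/def2-SVP, M06-2X/6-31G(d)//B3LYP-D3(BJ)/def2-SVP raises the barrier, counted from the reactant at its lowest located minimum, by 5.3 kcal/mol, both in electronic energy in the gas phase. Set against B3LYP-D3(BJ)/def2-SVP, ωB97M-V/def2-TZVP//B3LYP-D3(BJ)/def2-SVP raises the barrier, counted from the reactant at its lowest located minimum, by 5.2 kcal/mol, both in electronic energy in the gas phase.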